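What could the forecaster see, and what not? It saw the two reactants, `C[C:4]#[N:3]` and `[H]/N=[CH:9]/[OH:8]`, and the one product, `[H]/N=[CH:9]/[C:4](C)=[N:3]\[OH:8]`. It was told which bonds change, and at which level and in which medium the answer would be given. It saw no energy, no length and no bond order.

What do the drawn structures say by themselves? C4 carries a methyl group and is triply bonded to N3. C9 carries a hydrogen, the hydroxyl oxygen O8 and a doubly bonded imine nitrogen. In the product C4-C9 is a new bond and O8-N3 is a new bond, while C9-O8 is lost. The four reacting atoms C4, N3, O8 and C9 make up a ring of four at the transition state.

How high did the forecaster think the barrier would be? The forecaster reasoned that a four-membered exchange of this kind should be costly. It thought that the forming bonds would overlap poorly with the breaking one in such a ring, and that the nitrile would have to bend at C4 to take up the new carbon-carbon bond. The forecaster judged that the groups would help little. The methyl group was expected to give only some donation. The imine nitrogen was expected to assist the loosening of the carbon-oxygen bond, while the hydroxyl oxygen was thought to be a poor leaving group.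

Where did it place the transition state? The forecaster argued that a strong carbon-oxygen bond would be traded for a weaker nitrogen-oxygen bond, and that a triple bond would be traded for a double bond. The forecaster concluded that the product should therefore not be strongly favoured. From this it expected a late transition state, with the carbon-carbon bond largely made and the carbon-oxygen bond substantially stretched.

What does the ring look like at the saddle point? The calculation gives 1.60 Å for C4-C9 and 1.91 Å for O8-N3 and 1.66 Å for C9-O8 at the transition state.

What do the bond orders add? A word on terms comes beforehand: by bond order is meant the Wiberg bond order in the IAO basis, by charge the IAO charge, at B3LYP-D3(BJ)/def2-SVP on the data set's geometries. The calculation then gives a C4-C9 bond order of 0.78 at the transition state and a C9-O8 bond order of 0.61. The second new bond shows an O8-N3 bond order of 0.53, and the former triple bond shows a C4-N3 bond order of 2.04.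

How far has each bond come? On the carbon-carbon bond: C4-C9 has made 77% of its change in bond order. On the other two: O8-N3 has made 51% of its change in bond order, and C9-O8 has made 46% of its change in bond order. Over the whole ring, on average the three forming and breaking bonds stand at 58% of their change in bond order.

How is charge spread over the four atoms? The calculation gives C9 with a charge of 0.16 e and C4 with a charge of 0.16 e. The two heteroatoms appear as O8 with a charge of -0.44 e and N3 with a charge of -0.10 e.

What convention do the energies obey? Here it is: unless something else is named, an energy here is an electronic energy at B3LYP-D3/TZVP in the gas phase, and a barrier is counted from the separate reactants, each as the data set optimised it on its own. Bond orders and charges are ours, at B3LYP-D3(BJ)/def2-SVP on the geometries of the RGD1 data set; the energies are that set's own, at B3LYP-D3/TZVP; the set assigned the saddle point to this reaction with a trained classifier, and it reports no path followed from it at a DFT level.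

How high is the saddle point? The calculation gives an 89.6 kcal/mol barrier in electronic energy at B3LYP-D3/TZVP in the gas phase (above the separate reactants, each as the data set optimised it on its own).

Where does the product stand? The calculation gives a 30.8 kcal/mol reaction energy in electronic energy at B3LYP-D3/TZVP in the gas phase (between the molecules of the two sides, each as the data set optimised it on its own). For the way back it gives a reverse barrier in electronic energy at B3LYP-D3/TZVP in the gas phase (above the product as the data set optimised it on its own) that comes to 58.8 kcal/mol.

What became of the forecast, item by item? On the barrier: the blind forecast of 52.0 kcal/mol for the barrier in electronic energy at B3LYP-D3/TZVP in the gas phase (above the separate reactants, each as the data set optimised it on its own) lies 37.6 kcal/mol under the calculated value. On the new carbon-carbon bond: the blind forecast of 1.98 Å for C4-C9 at the transition state is 0.38 Å longer than the calculated value. On the breaking carbon-oxygen bond: the forecast of 1.85 Å for C9-O8 is 0.19 Å longer than the calculated value. On the position of the saddle point: the blind forecast that the transition state would be late does not hold: the saddle point is central.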